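`N#Cc1cc[c:5]([C:1](=O)[N:2]=[N+:6]=[N-:3])cc1>>N#Cc1cc[c:5]([N:2]=[C:1]=O)cc1.[N:6]#[N:3]`

`O=[C:1]([N:2]=[N+:6]=[N-:3])[c:5]1ccccc1Cl>>[N:3]#[N:6].O=[C:1]=[N:2][c:5]1ccccc1Cl`

The two reactions shown share their class: either one, taken from left to right as drawn, is a Curtius rearrangement.

A single substituent separates the two structures: the aryl ring on C1 carries a cyano group in the 4-cyanophenyl member and a chlorine atom in the 2-chlorophenyl member. The left-hand side of each reaction holds one molecule, an acyl azide: the carbonyl carbon C1 is bonded to the ring carbon C5 and to N2, the end of the azide chain N2, N6, N3. The right-hand side holds two molecules: an aryl isocyanate with the chain C5, N2, C1 and its oxygen, and dinitrogen, made of N6 and N3. In both reactions the C5-N2 bond is new, and the C5-C1 and N2-N6 bonds are gone. C1-N2 rises to a double bond, and N6-N3 rises to a triple bond. The changed group is the aryl group as a whole, and its ring carbon C5 is itself an atom whose bonds change: on the left-hand side it is bonded to C1, on the right-hand side to N2. On each side, the chlorine atom of the 2-chlorophenyl member stands on the ring carbon next to C5. The cyano group of the 4-cyanophenyl member stands further off on each side, on the ring carbon para to C5.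

Structures are not part of the comparison: reactants and products are those of B3LYP-D3(BJ)/def2-SVP, and so are the harmonic frequencies; reaction energies are ranked with their signs, the more negative being the lower, and not ranked at 1.0 kcal/mol or less apart; the four reaction energies are computed at B3LYP-D3(BJ)/def2-SVP for the gas phase; one definition serves both members: right-hand side less left-hand side, taken between the separate, relaxed molecules of the two sides; zero-point correction means adding, for each molecule, the energy that its harmonic vibrations keep at absolute zero.

In electronic energy, -45.1 kcal/mol is computed as the reaction energy of the 4-cyanophenyl member, -50.1 kcal/mol as that of the 2-chlorophenyl member; the 2-chlorophenyl member's reaction energy is the lower of the two, by 5.0 kcal/mol.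

In the zero-point-corrected energy the 4-cyanophenyl member shows a reaction energy of -47.9 kcal/mol, the 2-chlorophenyl member one of -52.7 kcal/mol; the difference comes to 4.8 kcal/mol, and the lower value belongs to the 2-chlorophenyl member.

Run the 2-chlorophenyl member's reaction forwards and the 4-cyanophenyl member's backwards, on paper: the energy of that exchange is the 2-chlorophenyl member's reaction energy less the 4-cyanophenyl member's.

From electronic energy to the zero-point-corrected energy, -2.8 kcal/mol is the shift of the 4-cyanophenyl member's reaction energy and -2.6 kcal/mol that of the 2-chlorophenyl member's; that takes the difference from -5.0 kcal/mol to -4.8 kcal/mol: a change of 0.2 kcal/mol.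

Within the class (297 counted pairs from 203 reactions), a pair's difference changes by a median of 0.1 kcal/mol, against 2.6 kcal/mol for a reaction energy alone, both as sizes; in eight pairs out of ten the change is 0.2 kcal/mol or less; ranking is possible in electronic energy for 148 pairs: in the zero-point-corrected energy the ranking comes out the same in 138, opposite in none, too close to call in 10; that count includes this pair.

For one more pair from the class, the difference in electronic energy is kept as the estimate in the zero-point-corrected energy, with 0.2 kcal/mol either way covering eight cases out of ten; the ranking is kept in 138 of 148 ranked pairs; the 0.1 kcal/mol of a difference compares with 2.6 kcal/mol for a reaction energy on its own: at least double; agreement between the two settings is counted; the accuracy of the harmonic treatment is a separate matter.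

For this pair the rule is off by 0.2 kcal/mol, a miss within the 0.2 kcal/mol that covers eight pairs in ten; the ranking is the same both times: the 2-chlorophenyl member lies lower in electronic energy and in the zero-point-corrected energy.

How often such an estimate holds was counted on some computed cases of the class; for further cases it may hold less often.

With the geometries unchanged, a better level, ωB97M-V/def2-TZVP, gives electronic reaction energies of -54.0 kcal/mol for the 4-cyanophenyl member and -59.1 kcal/mol for the 2-chlorophenyl member.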